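Begin with what is drawn: `c1cc(Nc2c([CH:9]=[O:4])c(c3cc(Cl)ccc3o2)=O)ccc1.[OH:7]C(=O)[C@H]1[N:8](CCC1)/[CH:10]=[CH:5]/C>>N(c1c(c(=O)c2cc(ccc2o1)Cl)[C@H:9]([OH:4])[C@@H:5](/[CH:10]=[N+:8]1/[C@H](C([O-:7])=O)CCC1)C)c1ccccc1`. C9 and O4 are the aldehyde group of the substrate, and C9 stands on a ring carbon between the ring ketone and the ring carbon that carries the phenylamino group. In the propanal proline enamine, C5 carries a methyl group and is double-bonded to C10, and C10 is bonded to N8, a ring nitrogen. The ring carbon next to N8 carries the carboxylic acid group, and H7 is the hydrogen of that acid, on O7. Two bonds form, C9-C5 and O4-H7, and H7-O7 breaks. As drawn, C10-C5 drops to a single bond, N8-C10 becomes double, and O4-C9 becomes a single bond, with a positive formal charge on N8 and a negative one on O7. The drawing shows an addition of a proline enamine to an aldehyde.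

How high is the barrier of this step? And before any number is accepted as the barrier, what has to be known about it: which kind of energy, and which zero? One convention comes first: the zero is the isolated molecules, in gas-phase electronic energy, except where stated. Behind energies and coordinates stands a neural network potential, OrbMol v2. On that convention this step has a 7.1 kcal/mol barrier, in electronic energy, above the separated molecules. The path started from a single starting conformer.

What does a bare electronic energy leave open? The next kind of energy brings in the vibrations. In the treatment of low modes after Grimme, each vibration's entropy lies between that of a harmonic oscillator and that of a free rotor, the softer the vibration the closer to the rotor, while zero-point energy and enthalpy stay harmonic. Free energy (1 atm, 298 K, low modes after Grimme) instead of electronic energy lifts the barrier from the separated molecules by 15.7 kcal/mol. The step then carries a 22.8 kcal/mol barrier, in free energy, above the isolated molecules.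

Is the zero itself beyond question? Two partners offer a second one, beside the separate molecules. From the partners' complex the electronic barrier is 10.5 kcal/mol higher than from the separate molecules. That count comes to a 17.6 kcal/mol barrier, in electronic energy, above the complex of the two partners. Its counterpart is an 18.9 kcal/mol barrier, in free energy, above the complex of the two partners.

And what lies on the product side? The step has a 5.5 kcal/mol reaction energy, in electronic energy, between the two end minima (the zero here is the complex, not the separated molecules). The potential stands in for ωB97M-V in def2-TZVPD. To agree with DFT on like steps, the energy of the saddle point was lowered by three tenths of a kcal/mol. The electronic energies contain no zero-point energy, while a hydrogen moves in this step. The drawing leaves out a hydrogen bond from a hydrogen on nitrogen of the substrate to O4, present at all three points.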